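`CCOC(=O)N1CC[C:6](=[O+:3][O-:4])[CH2:1]C1`

C6 is a ring carbon with a double bond to O3, and O3 carries O4; the drawing puts a plus charge on O3 and a minus charge on O4. Beside C6 stands C1, a ring methylene that holds H1. The ring has six members, one of them a nitrogen, and that nitrogen carries an ethoxycarbonyl group. The carbon beyond C1 is bound to the ring nitrogen.

The step as drawn is `CCOC(=O)N1CC[C:6](=[O+:3][O-:4])[CH2:1]C1>>CCOC(=O)N1CC[C:6]([O:3][OH:4])=[CH:1]C1`.

The step drawn here, read from left to right, is a 1,4-shift of a hydrogen from the syn alkyl group of a carbonyl oxide to its end oxygen.

H1-O4 forms and H1-C1 breaks. C1-C6 rises to a double bond and C6-O3 drops to a single bond. O3 stays on C6 and O4 stays on O3 in the product.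

That leaves a few practical questions. How stretched are the two bonds to H1 at the saddle point? Does one of them run ahead of the other? Where between reactant and product does the saddle point lie? What does it cost to get there, and where does the step end?

The optimised saddle point has lengths of 1.37 Å for H1-O4 and 1.34 Å for H1-C1 at the transition state. For scale, the two ends of the path have H1-C1 at 1.10 Å at the reactant end of the path and H1-O4 at 0.97 Å at the product end of the path.

Bond orders put numbers on the progress, and the charges are IAO charges and the bond orders are of Wiberg's kind, in the IAO basis, at B3LYP-D3(BJ)/def2-SVP. The saddle point has H1-C1 with a bond order of 0.50 at the transition state and H1-O4 with a bond order of 0.37. H1-C1 stands at 44% of its change in bond order, and H1-O4 stands at 41% of its change in bond order. At the transition state, H1-C1 and H1-O4 are about equally far along. The two forming and breaking bonds have made 43% of their change in bond order on average at the transition state, and this is a central transition state. Along the path the bonds change in one stage.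

What about the charge on the moving hydrogen and on the oxygen receiving it? The path has H1 with a charge of 0.18 e at the reactant end of the path and H1 with a charge of 0.24 e at the transition state. For the oxygen it has O4 with a charge of -0.46 e at the reactant end of the path and O4 with a charge of -0.40 e at the transition state.

Now the cost. The setting, unless another is named: electronic energy, ωB97M-V/def2-TZVP//B3LYP-D3(BJ)/def2-SVP, the gas phase, with a barrier measured from the minimum at the reactant end of the path. On that footing the calculation gives a barrier of 15.4 kcal/mol in electronic energy above the minimum at the reactant end of the path at ωB97M-V/def2-TZVP//B3LYP-D3(BJ)/def2-SVP in the gas phase.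

A polar medium is worth a look too. At B3LYP-D3(BJ)/def2-SVP, in electronic energy, the SMD (solvation model based on density) continuum model of acetonitrile in place of the gas phase raises the barrier, counted from the reactant at its lowest located minimum, by 2.9 kcal/mol.

As for where the step ends, the calculation has a reaction energy of -20.9 kcal/mol in electronic energy between the minima at the two ends of the path at ωB97M-V/def2-TZVP//B3LYP-D3(BJ)/def2-SVP in the gas phase.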